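Question: which bonds does the step `N#Cc1ccc([C:2]#[C:9][CH2:4][B:6]2OCCO2)cc1.[CH2:8]=[O:5]>>N#Cc1ccc([C:2](=[C:9]=[CH2:4])[CH2:8][O:5][B:6]2OCCO2)cc1` make and break, and what does the calculation give for it? As drawn, C2 carries a benzene ring with a cyano group at the position opposite, while C9, the other alkyne carbon, carries no group of its own. C4 is a methylene carbon and bears the boron atom B6. That boron stands in a five-membered ring closed by two oxygens and a two-carbon bridge. As drawn, from left to right, this step is a propargylboration of an aldehyde, in which the far end of the triple bond takes the carbonyl carbon over a ring of six. The left side holds two molecules. The first, `N#Cc1ccc([C:2]#[C:9][CH2:4][B:6]2OCCO2)cc1`, is an aryl alkyne with a boron-bearing methylene group at one end of its triple bond. The second, `[CH2:8]=[O:5]`, is formaldehyde, with two hydrogens on its carbonyl carbon C8 and the carbonyl oxygen O5. The right side holds one molecule, the allene `[CH2:4]=[C:9]=[C:2]([CH2:8][O:5][B:6]1OCCO1)c1ccc(C#N)cc1`, in which the boron ring hangs on oxygen and that oxygen is joined through a methylene carbon to C2. Two bonds are new on the product side: C2-C8 forms between alkyne carbon and carbonyl carbon, and B6-O5 forms between boron and carbonyl oxygen. One bond is gone: C4-B6 breaks, and C4 ends as the allene's terminal methylene carbon. C9-C4 rises to a double bond. O5-C8 drops to a single bond. C2-C9, triple on the left, stands double on the right, with C9 as the middle carbon of the allene. Throughout this class two molecules become one; geometries, harmonic frequencies and energies are all computed at B3LYP-D3(BJ)/def2-SVP in the gas phase; for both reaction energies the reactant side's energy is taken off the product side's: a difference between the separate, relaxed molecules of the two sides; each species counts as an ideal gas at 1 atm, 298.15 K; what is called the entropy term is minus the temperature times the change of entropy: plus where entropy is lost, minus where it is gained. This step has an electronic reaction energy of -48.6 kcal/mol; in free energy it stands at -31.4 kcal/mol: a correction of +17.2 kcal/mol. Two molecules end as one, so free motion has turned into vibration: the entropy term alone comes to +14.2 kcal/mol; zero-point energy and thermal enthalpy make up the other +3.0 kcal/mol of the correction. Whatever the class, over 30,148 computed steps in which two molecules become one, the largest with 28 non-hydrogen atoms, the correction has a median of +18.1 kcal/mol, and four in five lie between +16.0 kcal/mol and +19.8 kcal/mol; so the rule by the count of molecules reads, for a step of no known class: its electronic reaction energy plus 18.1 kcal/mol, with 2.1 kcal/mol as the margin. That margin comes from the classes counted, most of them cycloadditions, and does not hold for every class: many steps that join two molecules add only about 15 kcal/mol. Counting this class alone, 48 steps give a median correction of +16.4 kcal/mol, four in five between +14.9 kcal/mol and +17.6 kcal/mol; this step's own correction lies inside that range. The class's rule gives a further step's reaction energy in free energy as its electronic reaction energy plus 16.4 kcal/mol, and its margin is 1.5 kcal/mol, and at least four in five of the counted corrections lie that near the median; neither margin says how accurate a reaction energy is at this level: each measures the spread of the correction. Here the rule by the count of molecules yields -30.5 kcal/mol and the calculation -31.4 kcal/mol: a gap of 0.9 kcal/mol, inside that rule's margin of 2.1 kcal/mol. The class's rule, worked likewise: -48.6 kcal/mol plus 16.4 kcal/mol gives -32.2 kcal/mol, and that lies 0.8 kcal/mol from the computed -31.4 kcal/mol, inside the class's margin of 1.5 kcal/mol; of the two the class's rule lands nearer.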